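`O=[C:5]=[CH:8]Br.CCC[CH:2]=[O:4]`

Bromine and a hydrogen sit on C8 of the ketene, and a propyl chain and a hydrogen sit on C2 of the aldehyde, in `O=[C:5]=[CH:8]Br.CCC[CH:2]=[O:4]>>CCC[C@@H:2]1[C@@H:8](Br)[C:5](=O)[O:4]1`. As drawn, from left to right, this step is a [2+2] cycloaddition of a ketene with a carbonyl compound to a beta-lactone. On the left stand two separate molecules: the ketene, with C8 double-bonded to C5 and C5 double-bonded to its oxygen, and butanal, whose carbonyl group is C2 double-bonded to O4. On the right stands one molecule, a lactone with a four-membered ring of three carbons and one oxygen. Two bonds form: C8-C2 joins the bromine-bearing carbon to the aldehyde carbon, and C5-O4 joins the central ketene carbon to the aldehyde oxygen. C8-C5 drops to a single bond, and C2-O4 drops to a single bond. C5 is now the lactone carbonyl carbon. C2 now carries the propyl chain, a hydrogen, O4 and C8, while C8 carries bromine, a hydrogen, C5 and C2. Both are drawn as stereocentres, each with one defined configuration. Reaction energies are differences between the separate, relaxed molecules of the two sides; the energies are electronic, in the gas phase; only the level of the energy changes: the geometries are those of B3LYP-D3(BJ)/def2-SVP. For this step the calculation gives a reaction energy of -35.3 kcal/mol at M06-2X/def2-TZVP and of -36.8 kcal/mol at ωB97M-V/def2-TZVP, a shift of -1.5 kcal/mol. Within the class, over 383 counted steps, the shift has its median at -1.7 kcal/mol; -2.2 kcal/mol to -1.2 kcal/mol holds eight of ten; this step, one of those counted, lies inside that span. On a further step of the class, the class's rule gives its reaction energy at ωB97M-V/def2-TZVP as the one at M06-2X/def2-TZVP less 1.7 kcal/mol, give or take 0.5 kcal/mol, that span's farthest reach from its median; the margin tells how well the one level can stand in for the other in this class, not how accurate either is. Applied to this step, the rule turns -35.3 kcal/mol into -37.0 kcal/mol (less 1.7 kcal/mol), against -36.8 kcal/mol at ωB97M-V/def2-TZVP, 0.2 kcal/mol away, inside the margin.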